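In `C[S:5][O:7][C@@H:4](C)[C:8]#[C:1]c1c(F)c(F)c(F)c(F)c1F>>C[S@@:5](=[O:7])[C:1](c1c(F)c(F)c(F)c(F)c1F)=[C:8]=[CH:4]C`, C1-S5 is the bond to be made and C4-O7 the bond to be broken. The step drawn here, read from left to right, is a [2,3]-sigmatropic rearrangement of a propargylic sulfenate to an allenyl sulfoxide. The left side is one open-chain molecule, the propargylic sulfenate: the sulfur atom S5 is singly bonded to O7, and O7 is attached to the secondary carbon C4, which stands next to the alkyne carbon C8. The right side is again one molecule, the allenyl sulfoxide, in which S5 is attached to C1 and O7 has S5 as its sole bonding partner. C1 is the alkyne carbon that bears the pentafluorophenyl ring, a benzene ring with five fluorine atoms. A methyl group sits on S5, and a methyl group and one hydrogen sit on C4. In the drawing, C1-C8 is a triple bond on the left and a double bond on the right. C8-C4 rises to a double bond, and O7-S5 rises to a double bond as well. The atoms C1, C8 and C4 make up the allene of the product, with C8 at its centre. The drawing gives a configuration at C4 on the left and one at S5 on the right, and it specifies none for the allene. At the transition state, the reacting atoms C1, C8, C4, O7 and S5 form a ring of five atoms. Both reaction energies are differences between the reactant and the product, each at its lowest located minimum, product side less reactant side; the class is one in which one molecule becomes another; a single level serves throughout, B3LYP-D3(BJ)/def2-SVP in the gas phase, for geometries and harmonic frequencies too. The correction of this step is -1.0 kcal/mol: its reaction energy is 9.6 kcal/mol in electronic energy and 8.6 kcal/mol with zero-point energy. The correction is a change in zero-point energy, the energy that every vibration keeps even at absolute zero: as many molecules leave as entered, and what changes is how stiff the vibrations are. Leaving the class aside and counting all 14,077 computed steps in which one molecule becomes another, none larger than 26 non-hydrogen atoms, around a median of 0.0 kcal/mol, four in five of the corrections lie from -0.9 kcal/mol to +1.8 kcal/mol; without a class to go by, the estimate is the electronic reaction energy itself, give or take 1.8 kcal/mol. Within the class, over 89 counted steps, the correction has its median at -1.0 kcal/mol; -1.2 kcal/mol to -0.4 kcal/mol holds four of five; this step's own correction lies inside that range. The reaction energy with zero-point energy of a further step of this class is estimated by its electronic reaction energy less 1.0 kcal/mol, the margin being 0.6 kcal/mol, as far as that range reaches from the median; neither margin says how accurate a reaction energy is at this level: each measures the spread of the correction. Here the rule by the count of molecules leaves 9.6 kcal/mol as it stands, and the calculation gives 8.6 kcal/mol: a gap of 1.0 kcal/mol, inside that rule's margin of 1.8 kcal/mol. With the class's median, 9.6 kcal/mol less 1.0 kcal/mol, the estimate for this step, 8.6 kcal/mol, meets the computed value to the tenth; of the two the class's rule lands nearer. The def2-SVP basis is too small for the bonds of oxidised sulfur. This step's electronic reaction energy is better taken from ωB97M-V/def2-TZVP, which on the same geometries gives 0.0 kcal/mol. By experiment this kind of rearrangement runs downhill, even where a calculation makes it uphill: in solution, propargylic sulfenates as a rule turn wholly into the allenyl sulfoxides.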